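In `O=[C:8]([CH:9]=[N+:4]=[N-:2])[CH2:7]Cc1ccccc1Cl>>[N:2]#[N:4].O=[C:8]=[CH:9][CH2:7]Cc1ccccc1Cl` the bonds to be made and broken are these: C7-C9 forms, C7-C8 breaks and C9-N4 breaks. As drawn, from left to right, this step is a Wolff rearrangement.

The starting material, `[N-:2]=[N+:4]=[CH:9][C:8](=O)[CH2:7]Cc1ccccc1Cl`, is an open-chain diazoketone, and reading it as a synthetic chemist, I start at the carbonyl. C8 is the carbonyl carbon, and it holds three partners: its oxygen, C9 and C7. C9 is the diazo carbon; it carries one hydrogen and, as drawn, a double bond to N4. N4 bears the formal positive charge, and N2, the end atom of the diazo group, bears the formal negative one. C7 is a methylene carbon on the other side of the carbonyl. Attached to it is a second methylene, which carries a benzene ring with a chlorine on the ring carbon next to the point of attachment. None of the ring's bonds is on the list of changes, and neither is the bond from carbon to chlorine. The carbon-oxygen bond at C8 is also missing from that list.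

Two molecules come out of the step. N4 and N2 leave as dinitrogen, `[N:2]#[N:4]`, and N4-N2 ends as a triple bond. The other product, `O=[C:8]=[CH:9][CH2:7]Cc1ccccc1Cl`, is a ketene: C8-C9 rises to a double bond, C8 now bears its oxygen and C9, and C9 bears its hydrogen, C8 and the new partner C7.

Geometries from B3LYP-D3(BJ)/def2-SVP; on them electronic energies in the gas phase, barriers from the reactant at its lowest located minimum. +0.9 kcal/mol: by so much this step's barrier moves from B3LYP/def2-SVP, 44.3 kcal/mol, to B3LYP-D3(BJ)/def2-SVP, 45.2 kcal/mol. Over 97 steps of the class, computed alike, that change has a median of 0.0 kcal/mol; its middle eight tenths run from -0.7 kcal/mol to +0.8 kcal/mol: this step lies over the upper end of that span. Between B3LYP/def2-SVP and B3LYP-D3(BJ)/def2-SVP the class's median move is small, 0.0 kcal/mol: on a next step of this class computed alike it is the allowance that counts: 0.8 kcal/mol around the barrier at B3LYP/def2-SVP with the median added, as in eight of ten or more of these steps. This step's own sum, 44.3 kcal/mol, misses its barrier at B3LYP-D3(BJ)/def2-SVP by 0.9 kcal/mol: more than the allowance. B3LYP-D3(BJ)/def2-SVP puts this step's barrier too high: on the same geometries ωB97M-V/def2-TZVP gives 34.8 kcal/mol.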